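Student: If a paper quotes one barrier for this ring opening, how much does that number depend on the level at which it was evaluated?

Tutor: Let us begin with the step itself, `[H]/[C-:3]=[C:9]1\[C@H](N)C[CH:7]=[NH+:8]1>>[H]/[N:8]=[CH:7]/CC(N)[C:9]#[CH:3]`. In the reactant `[H]/[C-:3]=[C:9]1/[NH+:8]=[CH:7]C[C@H]1N`, N8 carries the formal positive charge and a hydrogen, and it is bonded to two carbons of the ring, C7 and C9. C7 is drawn with a double bond to N8 and has a methylene group as its other neighbour. C9 is the ring carbon that bears the double bond to C3 outside the ring, and C3 holds the formal negative charge and one hydrogen. On its other side C9 is joined to the carbon that carries the amino group. In the product `[H]/[N:8]=[CH:7]/CC(N)[C:9]#[CH:3]` the ring is gone. The N8-C9 bond breaks, so the chain is left with an imine at one end and an alkyne at the other. At the saddle point the reacting atoms form a ring of five atoms.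

The saddle point and the minima on both sides of it were optimised at B3LYP-D3(BJ)/def2-SVP in the gas phase; each further level is a single point on those geometries. Two questions are open. What does the dispersion term do to the barrier? And what does the change to ωB97M-V/def2-TZVP do to it?

One convention is needed here: energies are given in electronic energy at B3LYP-D3(BJ)/def2-SVP in the gas phase, unless something else is named, and a barrier is counted from the minimum at the reactant end of the path.

Take the dispersion term, where the calculation gives a direct answer: at B3LYP-D3(BJ)/def2-SVP, in electronic energy, the D3(BJ) dispersion term moves the barrier, counted from the minimum at the reactant end of the path, by 0.3 kcal/mol, which counts as about the same. For the second question the calculation gives this result: set against B3LYP-D3(BJ)/def2-SVP, ωB97M-V/def2-TZVP//B3LYP-D3(BJ)/def2-SVP lowers the barrier, counted from the minimum at the reactant end of the path, by 1.6 kcal/mol, both in electronic energy in the gas phase.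

Now the heights themselves, starting from the geometry's own level. According to the calculation, the barrier in electronic energy above the minimum at the reactant end of the path in the gas phase, always with the saddle point and the minima on both sides as optimised at B3LYP-D3(BJ)/def2-SVP, comes to 9.7 kcal/mol at B3LYP-D3(BJ)/def2-SVP, 9.4 kcal/mol at B3LYP/def2-SVP and 8.1 kcal/mol at ωB97M-V/def2-TZVP.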